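`N#C/[C:9](=[N:7]/[C:8](N)=[C:4]=O)[NH:2][OH:1]`

Student: If a paper quotes one barrier for this rearrangement, how much does that number depend on the level it was taken at?

Tutor: Let us begin with the bonds. C4-O1 forms and O1-N2 breaks, and that is the whole of the making and breaking. The reactant is `N#C/[C:9](=[N:7]/[C:8](N)=[C:4]=O)[NH:2][OH:1]`. In it the hydroxyl oxygen O1 sits on the nitrogen N2, N2 is bonded to C9, C9 is doubly bonded to N7, N7 is bonded to C8, and C8 carries the ketene carbon C4. The chain O1, N2, C9, N7, C8, C4 can therefore be read straight off the drawing, and its two ends are the atoms that join. At the saddle point these reacting atoms form a ring of six atoms.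

The rest is a shift of double bonds along that chain. C4-C8 drops to a single bond, C8-N7 rises to a double bond, C9-N7 drops to a single bond, and C9-N2 rises to a double bond. The hydroxyl group travels as a unit from nitrogen to carbon, so C4 ends as the carbon of a carboxylic acid, and N2 keeps its hydrogen as an imine nitrogen. The product is `[H]/[N:2]=[C:9](C#N)/[N:7]=[C:8](/N)[C:4](=O)[OH:1]`.

Now your question splits into several. How high is the barrier at the level that found the structures? What do the other levels give as single points on those same structures? What does the dispersion term contribute? By how much does the third level differ from the geometry's own?

A convention comes before any energy: the level is B3LYP-D3(BJ)/def2-SVP in the gas phase and the energies are given in electronic energy, unless something else is named; a barrier is counted from the minimum at the reactant end of the path.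

For the barriers, keeping the structures of the saddle point and of the minima on both sides as B3LYP-D3(BJ)/def2-SVP gave them, the barrier in electronic energy above the minimum at the reactant end of the path in the gas phase is 15.4 kcal/mol at B3LYP-D3(BJ)/def2-SVP, 15.8 kcal/mol at B3LYP/def2-SVP and 19.7 kcal/mol at ωB97M-V/def2-TZVP.

The reaction energies belong in a paragraph of their own. The geometry's own level yields a reaction energy of -76.5 kcal/mol in electronic energy between the minima at the two ends of the path at B3LYP-D3(BJ)/def2-SVP in the gas phase. With the dispersion term left out, the single points give a reaction energy of -76.4 kcal/mol in electronic energy between the minima at the two ends of the path at B3LYP/def2-SVP//B3LYP-D3(BJ)/def2-SVP in the gas phase. The remaining single points give a reaction energy of -79.3 kcal/mol in electronic energy between the minima at the two ends of the path at ωB97M-V/def2-TZVP//B3LYP-D3(BJ)/def2-SVP in the gas phase.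

Then the shifts in the barrier, in the same order of levels. On the dispersion term, at B3LYP-D3(BJ)/def2-SVP, in electronic energy, the D3(BJ) dispersion term moves the barrier, counted from the minimum at the reactant end of the path, by 0.4 kcal/mol, which counts as about the same. For the other comparison, set against B3LYP-D3(BJ)/def2-SVP, ωB97M-V/def2-TZVP//B3LYP-D3(BJ)/def2-SVP raises the barrier, counted from the minimum at the reactant end of the path, by 4.4 kcal/mol, both in electronic energy in the gas phase.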